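Study note, beginning with the groups on and next to the reacting atoms, as drawn: `C[C:8](C)=[O+:4][O-:5].C1CC(C[SH:7])C1>>C[C:8](C)([O:4][OH:5])[S:7]CC1CCC1`. The step drawn here, read from left to right, is an addition of the S-H bond of a single thiol molecule across a carbonyl oxide, computed in the gas phase.

On the left sits the carbonyl oxide. Its C8 carries two methyl groups and a double bond to O4, and O4 is singly bonded to O5, with a formal plus on O4 and a formal minus on O5. Beside it stands the thiol, where S7 holds H7 and a methylene group. That methylene hangs on a saturated carbocycle. The ring has four carbons.

On the right there is one molecule, carrying no formal charges. Now the bond changes, atom by atom. C8-S7 forms, joining the thiol's sulfur to the carbon of the carbonyl oxide. S7-H7 breaks, and O5-H7 forms, so the hydrogen that started on sulfur ends on the terminal oxygen, and that end of the molecule is a hydroperoxide group. C8-O4 drops to a single bond. On the product side, C8 has four single bonds, and S7 is a sulfide sulfur between C8 and the methylene group.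

In this class two molecules become one; for both reaction energies the reactant side's energy is taken off the product side's: a difference between the separate, relaxed molecules of the two sides; everything here is at B3LYP-D3(BJ)/def2-SVP in the gas phase, the geometries and harmonic frequencies too; ideal gases, 1 atm for each species, 298.15 K: so the free energies are defined; the entropy term is the step's change of entropy times minus the temperature, and entropy that is lost gives that term a plus sign. The correction of this step is +17.4 kcal/mol: its reaction energy is -41.9 kcal/mol in electronic energy and -24.5 kcal/mol in free energy. One molecule is left where two moved and turned freely, their lost motion now vibration: the entropy term alone comes to +13.5 kcal/mol; what is left of the correction, +3.9 kcal/mol, is zero-point energy and thermal enthalpy. Class aside, over 30,148 computed steps in which two molecules become one, none larger than 28 non-hydrogen atoms, the corrections have +18.1 kcal/mol as their median, and four in five of them lie from +16.0 kcal/mol to +19.8 kcal/mol; so the rule by the count of molecules reads, for a step of no known class: its electronic reaction energy plus 18.1 kcal/mol, with 2.1 kcal/mol as the margin. That count is mostly of cycloadditions, though, and a whole class of any kind can lie outside its margin, often at about 15 kcal/mol. Counting this class alone, 92 steps give a median correction of +17.8 kcal/mol, four in five between +17.0 kcal/mol and +19.1 kcal/mol; this step's own correction lies inside that range. With the class known, add 17.8 kcal/mol to a further step's electronic reaction energy to get the one in free energy, with a margin of 1.3 kcal/mol, and at least four in five of the counted corrections lie that near the median; a margin here is on the correction alone, not on the reaction energy's own accuracy. On this step the rule by the count of molecules gives -23.8 kcal/mol against -24.5 kcal/mol computed: 0.7 kcal/mol apart, inside the count's margin of 2.1 kcal/mol. The class's rule, worked likewise: -41.9 kcal/mol plus 17.8 kcal/mol gives -24.1 kcal/mol, and that lies 0.4 kcal/mol from the computed -24.5 kcal/mol, inside the class's margin of 1.3 kcal/mol; on this step the class's rule is the closer of the two.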